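In the reaction `C/[N+:3]([O-:2])=[CH:1]/C#N.C[N:4]=[CH2:6]>>C[N:3]1[O:2][CH2:6][N:4](C)[C@H:1]1C#N`, C1 of the nitrone carries one hydrogen and the cyano group, and its neighbour N3 carries a methyl group and O2. In the imine, N4 carries a methyl group and C6 is a methylene end with two hydrogens. Two bonds form, C1-N4 and O2-C6, and they close a five-membered ring of N3, O2, C6, N4 and C1 in the product. C1-N3 drops to a single bond, and N4-C6 drops to a single bond. The step drawn here, read from left to right, is a 1,3-dipolar cycloaddition of a nitrone to an imine. At the saddle point the reacting atoms form a ring of five atoms, and its shape is exo. This saddle point and the minima on both sides were optimised at B3LYP-D3(BJ)/def2-SVP, and each further level named below is a single point on those geometries. How high is the barrier at the geometry's own level, what is the reaction energy there, and how far do the two numbers differ at the other levels? The level is B3LYP-D3(BJ)/def2-SVP in the gas phase, the energies are given in electronic energy and a barrier is counted from the separated molecules, unless something else is named. For this step the calculation finds a 14.4 kcal/mol barrier above the separated molecules, in electronic energy at B3LYP-D3(BJ)/def2-SVP in the gas phase. The step comes with a -19.3 kcal/mol reaction energy between the separate, relaxed molecules of the two sides, in electronic energy at B3LYP-D3(BJ)/def2-SVP in the gas phase.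

The first single point keeps the basis set of the geometry's level and takes a different functional. It yields a 12.9 kcal/mol barrier above the separated molecules, in electronic energy at PBE0-D3(BJ)/def2-SVP//B3LYP-D3(BJ)/def2-SVP in the gas phase. The same structures give a -26.8 kcal/mol reaction energy between the separate, relaxed molecules of the two sides, in electronic energy at PBE0-D3(BJ)/def2-SVP//B3LYP-D3(BJ)/def2-SVP in the gas phase. Going from B3LYP-D3(BJ)/def2-SVP to PBE0-D3(BJ)/def2-SVP//B3LYP-D3(BJ)/def2-SVP, in electronic energy in the gas phase, lowers the barrier, counted from the separated molecules, by 1.5 kcal/mol. The next single point takes a different functional and a different basis set. Here the step has a 15.6 kcal/mol barrier above the separated molecules, in electronic energy at M06-2X/6-311+G(d,p)//B3LYP-D3(BJ)/def2-SVP in the gas phase. The reaction comes out with a -26.3 kcal/mol reaction energy between the separate, relaxed molecules of the two sides, in electronic energy at M06-2X/6-311+G(d,p)//B3LYP-D3(BJ)/def2-SVP in the gas phase. Going from B3LYP-D3(BJ)/def2-SVP to M06-2X/6-311+G(d,p)//B3LYP-D3(BJ)/def2-SVP, in electronic energy in the gas phase, raises the barrier, counted from the separated molecules, by 1.2 kcal/mol.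

A pair of levels follows that shares one functional and has two basis sets, ωB97X-D/6-311+G(d,p) and ωB97X-D/def2-TZVP. The first member yields an 18.6 kcal/mol barrier above the separated molecules, in electronic energy at ωB97X-D/6-311+G(d,p)//B3LYP-D3(BJ)/def2-SVP in the gas phase. Its value for the reaction is a -21.8 kcal/mol reaction energy between the separate, relaxed molecules of the two sides, in electronic energy at ωB97X-D/6-311+G(d,p)//B3LYP-D3(BJ)/def2-SVP in the gas phase. Going from B3LYP-D3(BJ)/def2-SVP to ωB97X-D/6-311+G(d,p)//B3LYP-D3(BJ)/def2-SVP, in electronic energy in the gas phase, raises the barrier, counted from the separated molecules, by 4.2 kcal/mol. The second member yields a 20.1 kcal/mol barrier above the separated molecules, in electronic energy at ωB97X-D/def2-TZVP//B3LYP-D3(BJ)/def2-SVP in the gas phase. For the reaction it has a -20.8 kcal/mol reaction energy between the separate, relaxed molecules of the two sides, in electronic energy at ωB97X-D/def2-TZVP//B3LYP-D3(BJ)/def2-SVP in the gas phase. Going from B3LYP-D3(BJ)/def2-SVP to ωB97X-D/def2-TZVP//B3LYP-D3(BJ)/def2-SVP, in electronic energy in the gas phase, raises the barrier, counted from the separated molecules, by 5.7 kcal/mol. The remaining level, ωB97M-V/def2-TZVP, uses the basis set of that second member with another functional. The saddle point then stands at a 16.9 kcal/mol barrier above the separated molecules, in electronic energy at ωB97M-V/def2-TZVP//B3LYP-D3(BJ)/def2-SVP in the gas phase. The two sides are related by a -24.9 kcal/mol reaction energy between the separate, relaxed molecules of the two sides, in electronic energy at ωB97M-V/def2-TZVP//B3LYP-D3(BJ)/def2-SVP in the gas phase. Going from B3LYP-D3(BJ)/def2-SVP to ωB97M-V/def2-TZVP//B3LYP-D3(BJ)/def2-SVP, in electronic energy in the gas phase, raises the barrier, counted from the separated molecules, by 2.5 kcal/mol.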